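In `N#Cc1ccc[c:2]([C:6](=O)[N:5]=[N+:4]=[N-:3])c1>>N#Cc1ccc[c:2]([N:5]=[C:6]=O)c1.[N:4]#[N:3]` two bonds have to break and one has to form: C2-C6 and N5-N4 break, and C2-N5 forms. C2 is the ring carbon that carries the acyl azide group, C6 is the carbonyl carbon of that group, and N5 is the azide nitrogen bonded to C6. N4, the central azide nitrogen, bears the formal positive charge, and the terminal N3 bears the formal negative charge. On the right of the arrow stand two molecules, `N#Cc1ccc[c:2]([N:5]=[C:6]=O)c1` and `[N:4]#[N:3]`. Read from C2, the change is an exchange of neighbours: in the reactant C2 is bonded to C6, and in the product C2 is bonded to N5. N5 parts from N4, so N4 and N3 leave as one molecule of dinitrogen. Two further bonds change order without being made or broken. C6-N5, a single bond as drawn in the reactant, rises to a double bond in the product. N4-N3, a double bond as drawn, rises to a triple bond in dinitrogen. C6 stays double-bonded to its oxygen on both sides of the arrow, and the product has an isocyanate group on C2. Neither product is drawn with a formal charge. The six-membered ring and the cyano group appear unchanged across the arrow. The cyano group stands on a ring carbon separated from C2 by one further ring atom, and none of its bonds is made or broken. Every bond that changes therefore lies in the chain running from C2 through C6 and N5 to N3. How high does the saddle point linking these structures lie?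

Each number in a solvent rests on single points at the gas-phase geometries, in electronic energy at B3LYP-D3(BJ)/def2-SVP, and is set against the gas phase; the barrier is counted from the minimum at the reactant end of the path; up to 0.5 kcal/mol counts as about the same. The calculation gives this rearrangement a barrier of 41.3 kcal/mol in the gas phase. In the conductor-like model acetonitrile lowers the barrier by 2.2 kcal/mol and toluene lowers it by 1.2 kcal/mol. In SMD acetonitrile lowers the barrier by 1.8 kcal/mol and toluene lowers it by 0.7 kcal/mol. Which of the two continuum models is used, the conductor-like one or SMD, moves the barrier by no more than 0.5 kcal/mol for either solvent. The charges are IAO charges. The labelled atoms are the ring carbon C2, the carbonyl carbon C6 and the azide nitrogens N5, N4 and N3: at them C2-C6 and N5-N4 break, C2-N5 forms, C6-N5 rises to a double bond and N4-N3 rises to a triple bond. Signs aside, the labelled atoms bear 0.38 e less charge at the transition state than at the reactant end of the path. Of every 100 steps computed alike whose labelled atoms bear over 0.10 e less charge, signs aside, at the transition state, acetonitrile in the conductor-like model lowers the barrier in 31, leaves it about the same in 36 and raises it in 33: this step is one of the 31 with the lower barrier; in SMD acetonitrile lowers this step's barrier. This step's gas-phase barrier is better taken from ωB97M-V/def2-TZVP, which on the same geometries gives 31.9 kcal/mol.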